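`C[C@@:3]1(c2ccncc2)[CH2:6][CH:5]=[N:8]1>>C/[C:3](c1ccncc1)=[N:8]\[CH:5]=[CH2:6]`

`C[C@:3]1(c2ccc(Cl)cc2)[CH2:6][CH:5]=[N:8]1>>C/[C:3](c1ccc(Cl)cc1)=[N:8]\[CH:5]=[CH2:6]`

As drawn, from left to right, either reaction is a four-electron ring opening of a 1-azetine.

The single change between the two structures is the aryl group on C3: a 4-pyridyl group in the 4-pyridyl member, a 4-chlorophenyl group in the 4-chlorophenyl member. Each reactant is a four-membered ring of C3, C6, C5 and N8, with a double bond between C5 and N8. C3 is a ring carbon bonded to N8 and C6, and it carries a methyl group besides the aryl group; C6 is a methylene carbon, and C5 bears one hydrogen. In both reactions C6-C3 breaks and the ring opens; as drawn, no new bond forms. C6-C5 rises to a double bond, N8-C3 rises to a double bond, and C5-N8 drops to a single bond. The varied group is bonded directly to C3, an atom that loses a bond. Within that group, the ring nitrogen of the 4-pyridyl group and the chlorine of the 4-chlorophenyl group each stand opposite the point of attachment, further off from the reacting atoms. Each product is an open-chain imine: C3 keeps the methyl and aryl groups, and N8 carries the vinyl group made of C5 and C6.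

The geometries come from the gas phase for both media; which barrier is the lower is said only for gaps over 1.0 kcal/mol; all barriers here are electronic energies from one level, B3LYP-D3(BJ)/def2-SVP; the two barriers have the same kind of zero: the reactant at its lowest located minimum.

In the gas phase, the 4-pyridyl member has a barrier of 31.6 kcal/mol and the 4-chlorophenyl member one of 30.3 kcal/mol; the gap is 1.3 kcal/mol, and the lower barrier is the 4-chlorophenyl member's.

The 4-pyridyl member comes to a barrier of 32.0 kcal/mol in a conductor-like polarizable continuum model of toluene, the 4-chlorophenyl member to one of 30.6 kcal/mol; the gap is 1.4 kcal/mol, and the lower barrier is the 4-chlorophenyl member's.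

With the change of medium the 4-pyridyl member's barrier moves by +0.4 kcal/mol and the 4-chlorophenyl member's by +0.3 kcal/mol; the 4-chlorophenyl member's barrier less the 4-pyridyl member's makes a gap of -1.3 kcal/mol before the change and of -1.4 kcal/mol after, a move of 0.1 kcal/mol.

Among 399 counted pairs that 336 reactions of the class form, the sizes of the moves have these medians: 0.2 kcal/mol for a barrier, 0.2 kcal/mol for a gap; for eight of ten gaps the move is 0.5 kcal/mol or less; counted over the 266 pairs whose gap is called in the gas phase: the same order in the conductor-like model of toluene in 256, the other order in none, too close to call in 10; this pair is one of those counted.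

As for a further pair of this class, carry the gap over from the gas phase to the conductor-like model of toluene unchanged and allow 0.5 kcal/mol, which covers eight cases of ten; a single barrier moves no further here than a gap: 0.2 kcal/mol in the median against 0.2 kcal/mol; how true the continuum model is lies outside these numbers.

The gap of this pair moves by 0.1 kcal/mol, which lies within the 0.5 kcal/mol that covers eight cases of ten; the 4-chlorophenyl member has the lower barrier in the gas phase and in the conductor-like model of toluene alike: the order holds.

How often such an estimate holds was counted on some computed cases of the class; for further cases it may hold less often.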